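Question: how does the barrier of the hydrogen shift in `[H]/N=C(\C)[CH:7](O)[C-:2]=[NH2+:9]>>[H]/N=C(C)/[C:7](O)=[CH:2]/[NH2:9]` move when the same saddle point is evaluated at several levels of theory?

At the saddle point the reacting atoms C7, H7 and C2 form a ring of three atoms, and every bond that changes as drawn, except N9-C2, lies in it. The reactant `[H]/N=C(\C)[CH:7](O)[C-:2]=[NH2+:9]` carries H7 on C7, the carbon that also bears the hydroxyl group and the imine carbon with its methyl group. Its neighbour C2 is drawn with a negative formal charge and a double bond to N9, which is drawn with a positive formal charge and two hydrogens. In the product `[H]/N=C(C)/[C:7](O)=[CH:2]/[NH2:9]` the hydrogen stands on C2. Reading the two structures side by side gives the list of changes. C7-H7 breaks. C2-H7 forms. C7-C2 rises to a double bond. N9-C2 drops to a single bond, and both formal charges are gone. The imine group, the methyl group and the hydroxyl group keep their atoms and their bonds on both sides of the arrow.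

The saddle point and the minima on both sides of it were optimised at B3LYP-D3(BJ)/def2-SVP in the gas phase, and each of the remaining levels is a single point on those geometries. Three things are open. How high is the climb from the reactant minimum to the three-membered arrangement? What does the number become when the functional and the basis set are exchanged? What does the dispersion term contribute? One convention comes before any energy: unless something else is named, an energy here is an electronic energy at B3LYP-D3(BJ)/def2-SVP in the gas phase, and a barrier is counted from the minimum at the reactant end of the path.

For the climb itself, the calculation gives the following: on the geometries optimised at B3LYP-D3(BJ)/def2-SVP, the saddle point's and those of the minima on both sides, the barrier in electronic energy above the minimum at the reactant end of the path in the gas phase comes to 26.7 kcal/mol at B3LYP/def2-SVP, 28.5 kcal/mol at M06-2X/def2-TZVP, 28.9 kcal/mol at ωB97M-V/def2-TZVP and 27.3 kcal/mol at B3LYP-D3(BJ)/def2-SVP.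

The reaction energies are taken next, in the same order of levels. With the plain functional the calculation gives a reaction energy of -37.3 kcal/mol in electronic energy between the minima at the two ends of the path at B3LYP/def2-SVP//B3LYP-D3(BJ)/def2-SVP in the gas phase. The geometry's own level gives a reaction energy of -37.0 kcal/mol in electronic energy between the minima at the two ends of the path at B3LYP-D3(BJ)/def2-SVP in the gas phase. The next functional yields a reaction energy of -34.0 kcal/mol in electronic energy between the minima at the two ends of the path at M06-2X/def2-TZVP//B3LYP-D3(BJ)/def2-SVP in the gas phase. The remaining one yields a reaction energy of -32.2 kcal/mol in electronic energy between the minima at the two ends of the path at ωB97M-V/def2-TZVP//B3LYP-D3(BJ)/def2-SVP in the gas phase.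

Now the shifts of the barrier against the geometry's own level. As for dispersion, the calculation finds that at B3LYP-D3(BJ)/def2-SVP, in electronic energy, the D3(BJ) dispersion term moves the barrier, counted from the minimum at the reactant end of the path, by 0.6 kcal/mol, which counts as about the same. For the second functional, going from B3LYP-D3(BJ)/def2-SVP to M06-2X/def2-TZVP//B3LYP-D3(BJ)/def2-SVP, in electronic energy in the gas phase, raises the barrier, counted from the minimum at the reactant end of the path, by 1.2 kcal/mol. For the third, going from B3LYP-D3(BJ)/def2-SVP to ωB97M-V/def2-TZVP//B3LYP-D3(BJ)/def2-SVP, in electronic energy in the gas phase, raises the barrier, counted from the minimum at the reactant end of the path, by 1.6 kcal/mol.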